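`CC(C)[C:4]1=[C:8](C(F)(F)F)[CH2:6][N:3]=[N:1][CH2:5]1>>CC(C)[C:4]([C:8](C(F)(F)F)=[CH2:6])=[CH2:5].[N:3]#[N:1]`

`N#Cc1cccc([C:4]2=[C:8](C(F)(F)F)[CH2:6][N:3]=[N:1][CH2:5]2)c1>>N#Cc1cccc([C:4]([C:8](C(F)(F)F)=[CH2:6])=[CH2:5])c1.[N:3]#[N:1]`

One class holds both reactions shown: taken from left to right as drawn, either one is a retro-Diels-Alder loss of dinitrogen from a 3,6-dihydropyridazine to a diene.

The single change between the two structures stands on C4: the isopropyl member has an isopropyl group there, the 3-cyanophenyl member a 3-cyanophenyl group. The left-hand side of each reaction is one six-membered ring. Its atoms run C4, C8, C6, N3, N1, C5 and back to C4, with double bonds at C4-C8 and N1-N3 and methylene carbons at C5 and C6. The right-hand side of each holds two molecules: an open-chain diene, with C5 and C6 as its methylene ends and C4 and C8 as its inner carbons, and dinitrogen, made of N1 and N3. In both members two bonds break, C6-N3 and C5-N1. C6-C8 rises to a double bond, and C4-C5 rises to a double bond. C8-C4 drops to a single bond. N1-N3 rises to a triple bond. The changed group is bonded to C4 on both sides, through its central carbon in the isopropyl member and through a phenyl ring carbon in the 3-cyanophenyl member. It therefore sits on an atom whose bonds change, and that atom is the neighbour of C5, one end of a broken bond. In the 3-cyanophenyl member the cyano group lies further off, at the meta position of the phenyl ring.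

Which member has the lower, that is the more negative, reaction energy is said only for differences above 1.0 kcal/mol; what is compared throughout is the reaction energy at B3LYP-D3(BJ)/def2-SVP in the gas phase; the structures of reactants and products were optimised once, at B3LYP-D3(BJ)/def2-SVP, and their harmonic frequencies come from that level too; either member's reaction energy is a difference between the separate, relaxed molecules of the two sides: right-hand side less left-hand side; free energy is meant at 298.15 K, with each molecule as an ideal gas at 1 atm; both reactions split one molecule into two; the entropy gained with the new free motion enters only the free energy, with a minus sign.

In electronic energy the isopropyl member shows a reaction energy of -27.9 kcal/mol, the 3-cyanophenyl member one of -29.9 kcal/mol; the difference comes to 2.0 kcal/mol, and the lower value belongs to the 3-cyanophenyl member.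

For the reaction energy in free energy the calculation returns -42.1 kcal/mol for the isopropyl member and -44.9 kcal/mol for the 3-cyanophenyl member; the difference comes to 2.8 kcal/mol, and the lower value belongs to the 3-cyanophenyl member.

The 3-cyanophenyl member's reaction energy less the isopropyl member's equals the energy of an exchange on paper, in which the 3-cyanophenyl member's reaction runs forwards and the isopropyl member's backwards.

The isopropyl member's reaction energy shifts by -14.2 kcal/mol between electronic energy and free energy; the 3-cyanophenyl member's shifts by -15.0 kcal/mol; that takes the difference from -2.0 kcal/mol to -2.8 kcal/mol: a change of 0.8 kcal/mol.

From 253 reactions of this class 315 pairs were formed and counted: 0.4 kcal/mol is the median size of a difference's change, 14.8 kcal/mol that of a reaction energy's shift; in eight pairs out of ten the change is 0.8 kcal/mol or less; a lower member can be named in electronic energy in 240 pairs: in free energy the same member is lower in 216, the other in none, and the call is too close in 24; that count includes this pair.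

Given a further pair from this class, take the difference in free energy to be its value in electronic energy: within 0.8 kcal/mol of that value eight times out of ten; the ranking is kept in 216 of 240 ranked pairs; one reaction energy alone shifts by 14.8 kcal/mol in the median, at least double the 0.4 kcal/mol of a difference; whether the harmonic treatment is right in itself, these counts do not say.

This pair: a change of 0.8 kcal/mol in the difference, within the 0.8 kcal/mol that covers eight pairs in ten; the ranking is the same both times: the 3-cyanophenyl member lies lower in electronic energy and in free energy.

How often such an estimate holds was counted on some computed cases of the class; for further cases it may hold less often.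

The electronic reaction energies are better taken from ωB97M-V/def2-TZVP, which on the same geometries gives -34.4 kcal/mol for the isopropyl member and -36.5 kcal/mol for the 3-cyanophenyl member.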